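The bonds to make and break, in `CC(C)C[C:7]#[N+:4][N-:1][CH:6]=[CH2:3]>>CC(C)C[C:7]1=[N:4][N:1]=[CH:6][CH2:3]1`: C7-C3 has to form, and that is the one new bond. No bond breaks outright. As drawn, C6-C3 drops to a single bond, N1-C6 rises to a double bond, and C7-N4 goes from triple to double. As drawn, from left to right, this step is a 1,5-electrocyclisation of an N-vinyl nitrile imine.

I walk along the chain. C7 is bonded to N4, N4 to N1, N1 to C6, and C6 to C3. So C7 and C3 are the two chain ends, and joining them closes the ring. The product has a five-membered ring. Now the groups. C7 carries the isobutyl group. C3 is a methylene end, and C6 holds one hydrogen. N4 has the formal plus charge and N1 the formal minus.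

Three things are open. What do the two chain ends carry? How far has the new bond come at the transition state? How high is the climb?

I take the ends now. For the numbers, bond orders are Wiberg bond orders in the IAO basis and charges are IAO charges, at B3LYP-D3(BJ)/def2-SVP. The calculation starts with C7 with a charge of 0.01 e at the reactant end of the path and C3 with a charge of -0.38 e. Moving to the transition state, I find C7 with a charge of 0.07 e at the transition state and C3 with a charge of -0.39 e.

Next, the new bond. The optimised structure has a C7-C3 distance of 2.39 Å, against a C7-C3 distance of 1.51 Å at the product end of the path. I also read a bond order of 0.33 for C7-C3 at the transition state, and C7-C3 stands at 26% of its change in bond order. This is an early transition state.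

What about the bonds along the chain? The carbon end of the vinyl unit shows a bond order of 1.54 for C6-C3 at the transition state and a bond order of 1.38 for N1-C6. The nitrogen part shows a bond order of 2.08 for C7-N4 and a bond order of 1.30 for N1-N4. Is there any intermediate on the way? The path runs in one stage.

Now the energy. The level is B3LYP-D3(BJ)/def2-TZVP//B3LYP-D3(BJ)/def2-SVP in the gas phase and the energies are given in enthalpy, unless something else is named; a barrier is counted from the reactant at its lowest located minimum. The climb comes out as a 15.9 kcal/mol barrier in enthalpy above the reactant at its lowest located minimum at B3LYP-D3(BJ)/def2-TZVP//B3LYP-D3(BJ)/def2-SVP in the gas phase. Where does the step end? The ring closure comes with a -36.8 kcal/mol reaction energy in enthalpy between the separate, relaxed molecules of the two sides at B3LYP-D3(BJ)/def2-TZVP//B3LYP-D3(BJ)/def2-SVP in the gas phase. For steps of this kind the more reliable ωB97M-V/def2-TZVP puts the reaction energy about 11 kcal/mol lower than B3LYP-D3(BJ)/def2-TZVP does, which would make it about -48 kcal/mol in enthalpy for this step.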